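`C[N:5]([C:9](c1ccc([N+](=O)[O-])cc1)=[O:6])[SiH:3](C)C>>C/[N:5]=[C:9](\c1ccc([N+](=O)[O-])cc1)[O:6][SiH:3](C)C`

`C[N:5]([C:9](C(F)F)=[O:6])[SiH:3](C)C>>C/[N:5]=[C:9](\C(F)F)[O:6][SiH:3](C)C`

Taken from left to right as drawn, each of the two reactions is a 1,3-shift of a silyl group from nitrogen to oxygen.

One group is all that separates the two: C9 carries a 4-nitrophenyl group in the 4-nitrophenyl member and a difluoromethyl group in the difluoromethyl member. Now the ends of each reaction, which I can take for both members at once. The left-hand side is one molecule, an amide with three substituents on N5: a methyl group, the carbonyl carbon C9 and the dimethylsilyl silicon Si3, which also bears its hydrogen. O6 is the carbonyl oxygen, double-bonded to C9 and with no bond to silicon. The right-hand side is again one molecule, built from the same atoms. Reading across, Si3-O6 forms and Si3-N5 breaks, so the silicon has changed its neighbour from N5 to O6. In the same drawing, N5-C9 rises to a double bond and C9-O6 drops to a single bond. Where the varied group sits: on C9 on both sides, which puts it directly on an atom whose bonds change. In the 4-nitrophenyl member, C9 is bonded to a ring carbon, and the nitro group stands para to that carbon, out on the far edge of the ring. In the difluoromethyl member, C9 is bonded to the carbon that holds the two fluorines, so each fluorine is two bonds from C9.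

Reactants and products keep the structures optimised at B3LYP-D3(BJ)/def2-SVP, at whichever level their energy is computed; the reaction energies compared are electronic ones, for the gas phase; a reaction energy is, for both members, the difference between the reactant and the product, each at its lowest located minimum, left-hand side subtracted from right-hand side; a difference of 1.0 kcal/mol or less is too close to call; above that, the lower reaction energy is the more negative or less positive one.

Taken at B3LYP/def2-SVP, the reaction energy is 1.8 kcal/mol in the 4-nitrophenyl member's case and 2.6 kcal/mol in the difluoromethyl member's: too close to call, the difference being 0.8 kcal/mol.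

At B3LYP-D3(BJ)/def2-SVP, 3.2 kcal/mol is computed as the reaction energy of the 4-nitrophenyl member, 4.5 kcal/mol as that of the difluoromethyl member; the difference comes to 1.3 kcal/mol, and the lower value belongs to the 4-nitrophenyl member.

The difluoromethyl member's reaction energy less the 4-nitrophenyl member's equals the energy of an exchange on paper, in which the difluoromethyl member's reaction runs forwards and the 4-nitrophenyl member's backwards.

Putting B3LYP-D3(BJ)/def2-SVP in place of B3LYP/def2-SVP shifts the 4-nitrophenyl member's reaction energy by +1.4 kcal/mol and the difluoromethyl member's by +1.9 kcal/mol; with its sign, the difference is +0.8 kcal/mol before and +1.3 kcal/mol after the change, 0.5 kcal/mol apart.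

From 171 reactions of this class 244 pairs were formed and counted: by size, reaction energies shift by 1.9 kcal/mol in the median and differences change by 0.2 kcal/mol; eight in ten differences change by no more than 0.5 kcal/mol; 115 pairs can be ranked at B3LYP/def2-SVP, and at B3LYP-D3(BJ)/def2-SVP the ranking is unchanged in 104, reversed in none and lost, as too close, in 11; the pairs counted for the class include this pair.

If a further pair from the class is to be judged, the difference at B3LYP/def2-SVP serves as the estimate at B3LYP-D3(BJ)/def2-SVP, to within 0.5 kcal/mol eight times out of ten; of the 115 ranked pairs the ranking survives in 104; one reaction energy alone shifts by 1.9 kcal/mol in the median, at least double the 0.2 kcal/mol of a difference; agreement between the two settings is counted; the accuracy of either level is a separate matter.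

This pair: a change of 0.5 kcal/mol in the difference, within the 0.5 kcal/mol that covers eight pairs in ten; the call is too close at B3LYP/def2-SVP; at B3LYP-D3(BJ)/def2-SVP the lower reaction energy belongs to the 4-nitrophenyl member.

How often such an estimate holds was counted on some computed cases of the class; for further cases it may hold less often.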